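I set two drawings side by side, `O1[C@H]2[CH2:9][C@H:2]2[C@H:12]1[C:6]#[N:1]>>O(C1[CH:9]=[CH:2]1)[CH:12]=[C:6]=[NH:1]` and `C[c:5]1[cH:8]o[c:11](N)[cH:7]1>>C[C:5]1=[CH:7][C:11]2(N)O[CH:8]21`. Which has the higher barrier, the hydrogen shift that opens the bicyclic nitrile or the ring closure of the aminofuran, and what becomes of the gap between them on the way from electronic energy to free energy?

I take the first reaction. The reactant is `O1[C@H]2[CH2:9][C@H:2]2[C@H:12]1[C:6]#[N:1]`. I read it atom by atom. An oxygen sits in a four-membered ring. The other three atoms of that ring are an unlabelled carbon, C2 and C12. I call it an oxetane. The unlabelled carbon and C2 are also joined through C9. These three carbons form a cyclopropane, fused to the oxetane along the bond that the two rings share. C9 is a methylene carbon. It bears two hydrogens, and H9 is one of them. C12 bears one hydrogen and the cyano group, in which C6 is triply bonded to N1. I count the bonds to hydrogen. One on the unlabelled carbon, two on C9, one on C2, one on C12. Five, all of them to carbon.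

Now the product, `O(C1[CH:9]=[CH:2]1)[CH:12]=[C:6]=[NH:1]`. The former H9 stands on N1. N1-H9 forms. C9-H9 breaks. C12-C2 breaks, and the four-membered ring is gone. C9-C2 rises to a double bond. The three-membered ring is still there, now as a cyclopropene. C6-C12 rises to a double bond. The triple bond of the cyano group is drawn double in the product. C12, C6 and N1 now carry two double bonds in a row, a ketenimine, with H9 at its nitrogen end. The oxygen keeps both of its bonds. It links the saturated carbon of the cyclopropene to C12 as an open ether. I tally: one bond forms, two bonds break. At the saddle point the reacting atoms form a ring of six atoms: N1, H9, C9, C2, C12 and C6.

I turn to the second reaction. The reactant is `C[c:5]1[cH:8]o[c:11](N)[cH:7]1`. It is a furan, a five-membered ring of one oxygen and four carbons. Going round from the oxygen I meet C8, C5, C7 and C11, and then the oxygen again. C5 bears a methyl group. C11, next to the oxygen, bears an amino group. C8 and C7 bear one hydrogen each. I count the bonds to hydrogen again. Three in the methyl group, two on the amino nitrogen, one on C8, one on C7. Seven, five to carbon and two to nitrogen.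

The product is `C[C:5]1=[CH:7][C:11]2(N)O[CH:8]21`. C11-C8 forms. C11 and C8 are the two carbons that flank the oxygen. The new bond spans the five-membered ring and divides it into two rings. One is a three-membered ring of the oxygen, C11 and C8, an epoxide. The other is a four-membered ring of C5, C7, C11 and C8, a cyclobutene. C5-C7 rises to a double bond. C11-C7 drops to a single bond. C5-C8 drops to a single bond. One bond forms and nothing breaks. The methyl group, the amino group and every hydrogen stay on the atoms that bore them.

Where are the two alike? Each molecule has one oxygen in a ring and one nitrogen outside it. Each rearranges within its own skeleton. Each has a fused pair of small rings on one side of the arrow. Where do they part? The fused pair stands at the start in the nitrile and at the end in the furan. The nitrile opens a ring, the furan closes one. The nitrile's nitrogen takes up a hydrogen, the furan's nitrogen looks on. Read off the drawings, in the first reaction a hydrogen is among the atoms whose bonds form or break, in the second reaction none is; both start from one molecule and end as one.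

Each barrier is counted from the minimum at the reactant end of the path; all stand at ωB97M-V/def2-TZVP on geometries from B3LYP-D3(BJ)/def2-SVP in the gas phase. Temperature 298.15 K; zero-point and thermal terms from a frequency calculation at B3LYP-D3(BJ)/def2-SVP. The first reaction's barrier in kcal/mol: electronic energy 84.3; with zero-point energy 79.2; enthalpy 79.0; free energy (harmonic, 1 atm) 79.6; free energy (low modes after Grimme, 1 M) 79.6. For the second reaction, in kcal/mol: 85.8 in electronic energy, 82.6 with zero-point energy, 82.7 as an enthalpy, 82.4 as a free energy (harmonic, 1 atm), 82.5 as a free energy (low modes after Grimme, 1 M). Moving the standard state from 1 atm to 1 M leaves both free-energy barriers as they are: in each reaction one species goes in and one saddle point comes out. What is left of the last step once the standard state is set aside, 0.0 in the first reaction and +0.1 kcal/mol in the second, is the low modes' treatment after Grimme.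

Between the opening of the oxetane and the closing of the furan, in electronic energy the second reaction's barrier is the higher by 1.5 kcal/mol, in free energy (low modes after Grimme, 1 M) by 2.9 kcal/mol: the gap has grown by 1.4 kcal/mol. One drawing moves a hydrogen and the other leaves all seven in place; adding zero-point energy moves the first reaction's barrier by -5.1 and the second reaction's by -3.2 kcal/mol: the first reaction's step is the lower by 1.9 kcal/mol. Counting bonds to hydrogen off the drawings gave me five and seven, and above 2,500 cm-1 the first reaction has five modes in the reactant and four at the saddle point, the second seven and seven; in both the first count equals the number of bonds to hydrogen atoms. Sorted by where the hydrogens' stretches lie, of the two zero-point steps the modes above 2,500 cm-1 give -4.3 in the first reaction and -0.1 kcal/mol in the second, 4.2 kcal/mol apart, the lower in the first reaction; all other modes together give -0.8 in the first and -3.1 kcal/mol in the second. As in 79 of 100 pairs of this kind, the reaction with a hydrogen among the atoms whose bonds form or break has the lower zero-point step. The modes above 2,500 cm-1 are the stretches of the bonds to hydrogen; in the first reaction the one such bond that breaks has no stretch of that kind at the saddle point: it has become the motion over the barrier, which carries no zero-point energy: so the first reaction's barrier with zero-point energy falls. For the hydrogen shift in the bicyclic nitrile, -5.1 kcal/mol is the first reaction's zero-point step; the 624 reactions from one molecule, where a hydrogen goes from carbon to nitrogen, have a median of -3.9, with the first tenth at -4.9 and the last at -3.1 kcal/mol: it lies below the first. And for the ring closure of the aminofuran, -3.2 kcal/mol is the second reaction's zero-point step; the 5,257 reactions from one molecule with no hydrogen among the atoms whose bonds form or break have a median of -1.9, with the first tenth at -3.3 and the last at -0.8 kcal/mol: it lies between the two tenths.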